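In the step `c1ccc([C:3]#[N+:4][S-:6])cc1.CS[CH:8]=[CH2:1]>>CS[C@H:8]1[S:6][N:4]=[C:3](c2ccccc2)[CH2:1]1` two bonds have to be made: C3-C1 joins the nitrile carbon to the methylene end of the alkene, and S6-C8 joins the terminal sulfur to the alkene carbon that bears the methylthio group. C1-C8 drops to a single bond. C3-N4 is drawn triple on the left and double on the right. The phenyl ring stays on C3, the methylthio group on C8, and the drawn product is a five-membered ring of C1, C3, N4, S6 and C8. The step drawn here, read from left to right, is a 1,3-dipolar cycloaddition of a nitrile sulfide to an alkene.

The saddle point of this step and the minima on both sides were optimised at B3LYP-D3(BJ)/def2-SVP, and every other level here is a single point on those geometries. What does a change of level do to the barrier of this one saddle point? And how high is that barrier, once its starting point is named? Unless something else is named, barriers are counted from the separated molecules and given in electronic energy, in the gas phase, at B3LYP-D3(BJ)/def2-SVP.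

The next level changes the functional and keeps the basis set. What shift comes with that? In electronic energy in the gas phase, the change from B3LYP-D3(BJ)/def2-SVP to PBE0-D3(BJ)/def2-SVP//B3LYP-D3(BJ)/def2-SVP moves the barrier, counted from the separated molecules, by 0.3 kcal/mol: the two values count as about the same.

The level after it keeps that functional and takes another basis set. What shift does this one bring, counted from the level of the geometry? In electronic energy in the gas phase, the change from B3LYP-D3(BJ)/def2-SVP to PBE0-D3(BJ)/def2-TZVP//B3LYP-D3(BJ)/def2-SVP raises the barrier, counted from the separated molecules, by 1.8 kcal/mol.

With the shifts told, the barriers themselves come in the same order of levels, beginning at the level of the geometry. The barrier in electronic energy above the separated molecules in the gas phase, always with the saddle point and the minima on both sides as optimised at B3LYP-D3(BJ)/def2-SVP, comes to 1.6 kcal/mol at B3LYP-D3(BJ)/def2-SVP, 1.3 kcal/mol at PBE0-D3(BJ)/def2-SVP and 3.4 kcal/mol at PBE0-D3(BJ)/def2-TZVP.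

All of these start from molecules apart. The reactants `[S-][N+]#Cc1ccccc1` and `C=CSC` offer a second starting point for the count, the complex that they form on meeting. How high does the saddle point stand over that complex? The calculation arrives at an 11.8 kcal/mol barrier at B3LYP-D3(BJ)/def2-SVP in the gas phase, in electronic energy, above the complex of the two partners. The next level has a 10.8 kcal/mol barrier at PBE0-D3(BJ)/def2-SVP//B3LYP-D3(BJ)/def2-SVP in the gas phase, in electronic energy, above the complex of the two partners. How wide is the gap between the two ways of counting? Counted from the complex of the two partners the barrier in electronic energy at B3LYP-D3(BJ)/def2-SVP in the gas phase is 10.2 kcal/mol higher than counted from the separated molecules. The depth of the complex is no sharp number here: in a double-zeta basis close partners borrow each other's basis functions, and that lowers both the complex and the transition state by a few kcal/mol against the separated molecules.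

One question is left, on the two ends of the step. Where does the product `CS[C@@H]1CC(c2ccccc2)=NS1` lie against the reactants? The step comes out with a -46.3 kcal/mol reaction energy at B3LYP-D3(BJ)/def2-SVP in the gas phase, in electronic energy, between the separate, relaxed molecules of the two sides. The next level assigns it a -55.4 kcal/mol reaction energy at PBE0-D3(BJ)/def2-SVP//B3LYP-D3(BJ)/def2-SVP in the gas phase, in electronic energy, between the separate, relaxed molecules of the two sides. The third level assigns it a -53.0 kcal/mol reaction energy at PBE0-D3(BJ)/def2-TZVP//B3LYP-D3(BJ)/def2-SVP in the gas phase, in electronic energy, between the separate, relaxed molecules of the two sides.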